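`C/[CH:5]=[CH:8]/[CH:9]=[CH:6]\[C:7](c1ccncc1)=[C:4]=O`

Bonds to make and break, all between C4, C5, C6, C7, C8 and C9, with the labels in the drawn reaction: `C/[CH:5]=[CH:8]/[CH:9]=[CH:6]\[C:7](c1ccncc1)=[C:4]=O>>C[C@H:5]1[CH:8]=[CH:9][CH:6]=[C:7](c2ccncc2)[C:4]1=O`. As drawn, from left to right, this step is a six-electron ring closure of a dienylketene to a cyclohexa-2,4-dienone.

Reactant: one open chain, with a ketene at one end and a methyl group at the other. Reading along it, the methyl group sits on C5, C5 is double-bonded to C8, C8 is single-bonded to C9, C9 is double-bonded to C6, C6 is single-bonded to C7, and C7 is double-bonded to C4. C4 bears the oxygen through its own double bond and has no hydrogen. That makes three carbon-carbon double bonds in the chain. C5, C8, C9 and C6 each bear one hydrogen. C7 bears no hydrogen: its substituent is a pyridine ring, attached through the ring carbon opposite the ring nitrogen. The double bond between C5 and C8 is drawn trans, with the methyl group and C9 on opposite sides. The double bond between C9 and C6 is drawn cis, with C8 and C7 on the same side.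

Now the changes. C4-C5 forms, and it is the one new bond; none breaks outright. C4-C7 drops to a single bond. C6-C9 drops to a single bond. C8-C5 drops to a single bond. C7-C6 rises to a double bond. C9-C8 rises to a double bond. The pyridine ring and the methyl group stay on their atoms, and the carbon-oxygen double bond at C4 stays drawn as a double bond.

New in the product is a six-membered carbocycle, closed by C4-C5 and holding two carbon-carbon double bonds. C4 is now a ring ketone carbon, and C5 is a stereocentre bearing the methyl group and one hydrogen, drawn as a single configuration.

Both barriers count from the reactant at its lowest located minimum, at B3LYP-D3(BJ)/def2-SVP, with geometries and harmonic frequencies of that level, as an ideal gas at 298.15 K and 1 atm; in this class one molecule passes through the saddle point. From electronic to Gibbs free energy a barrier adds three changes: zero-point energy, thermal enthalpy, and entropy times minus the temperature. In electronic energy 8.7 kcal/mol, in free energy 10.6 kcal/mol: this reaction's correction comes to +1.9 kcal/mol. One molecule keeps its translation and nearly all its rotation: the entropy term alone comes to +2.7 kcal/mol. Over 66 counted reactions of the class: a median of +1.3 kcal/mol, +0.7 kcal/mol to +2.1 kcal/mol for four in five; here it lies inside that range. What to try on a further reaction of the class: add 1.3 kcal/mol, allow a margin of 0.8 kcal/mol; at least four cases in five stayed inside that. Here: 10.0 kcal/mol by the sum, 10.6 kcal/mol by the calculation: 0.6 kcal/mol apart, inside the margin.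

How often such an estimate holds was counted on some computed cases of the class; for further cases it may hold less often.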